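`C[N:3]1[C:6](=[O:5])[C:1](=O)[C:8](Cl)=[C:9]1c1c(F)c(F)c(F)c(F)c1F>>C/[N:3]=[C:9](\c1c(F)c(F)c(F)c(F)c1F)[C:8](Cl)=[C:1]=O.[C-:6]#[O+:5]`

`C[N:3]1[C:6](=[O:5])[C:1](=O)[C:8](Cl)=[C:9]1c1cccnc1>>C/[N:3]=[C:9](\c1cccnc1)[C:8](Cl)=[C:1]=O.[C-:6]#[O+:5]`

As drawn, from left to right, either reaction is a loss of carbon monoxide from a pyrrole-2,3-dione to an imidoylketene.

What stays the same in the pentafluorophenyl member and the 3-pyridyl member is the core, a five-membered ring of one nitrogen and four carbons. Going round it, N3 carries a methyl group and is bonded to C6. C6 is a carbonyl carbon with O5 on it, and C1 is a second carbonyl carbon right beside it. C8 carries the chlorine and is double-bonded to C9, and C9 is bonded back to N3.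

In both members two bonds break, N3-C6 and C6-C1, and no bond forms between atoms that were apart. The ring opens and C6 leaves with O5 still attached. In the remaining chain, N3-C9 rises to a double bond, C8-C9 drops to a single bond, and C1-C8 rises to a double bond; in the leaving fragment, C6-O5 rises to a triple bond.

The one group that differs stands on C9: a pentafluorophenyl ring in the pentafluorophenyl member, a 3-pyridyl ring in the 3-pyridyl member. C9 keeps its three neighbours, and the group stands right next to N3, the atom at which N3-C6 breaks.

The products are carbon monoxide, made of C6 and O5, and an open-chain imidoylketene. In that chain the methyl-bearing N3 is double-bonded to C9, which keeps the varied group, C8 keeps the chlorine, and C1 keeps its oxygen as the ketene end.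

No structure is optimised anew for either level: the geometries are those of B3LYP-D3(BJ)/def2-SVP; all barriers here are electronic energies in the gas phase; gaps of 1.0 kcal/mol or less are left uncalled; both members' barriers are counted from the reactant at its lowest located minimum.

At B3LYP-D3(BJ)/def2-SVP, the pentafluorophenyl member has a barrier of 48.2 kcal/mol and the 3-pyridyl member one of 50.3 kcal/mol; the gap is 2.1 kcal/mol, and the lower barrier is the pentafluorophenyl member's.

The pentafluorophenyl member comes to a barrier of 43.1 kcal/mol at B3LYP-D3(BJ)/def2-TZVP, the 3-pyridyl member to one of 45.3 kcal/mol; the gap is 2.2 kcal/mol, and the lower barrier is the pentafluorophenyl member's.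

With the change of level the pentafluorophenyl member's barrier moves by -5.1 kcal/mol and the 3-pyridyl member's by -5.0 kcal/mol: the gap (the 3-pyridyl member's barrier less the pentafluorophenyl member's) goes from +2.1 kcal/mol to +2.2 kcal/mol and so moves by 0.1 kcal/mol.

For the 218 pairs counted in this class, which 155 reactions make up, the median size of a barrier's move is 5.1 kcal/mol, that of a gap's move 0.3 kcal/mol; 0.5 kcal/mol or less is the move of eight gaps in ten; where the gap is called at B3LYP-D3(BJ)/def2-SVP, in 152 pairs, the order holds at B3LYP-D3(BJ)/def2-TZVP in 139, turns in none and is too close to call in 13; this pair is one of those counted.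

For a further pair of this class, carry the gap over from B3LYP-D3(BJ)/def2-SVP to B3LYP-D3(BJ)/def2-TZVP unchanged and allow 0.5 kcal/mol, which covers eight cases of ten; a single barrier is another matter: its median move, 5.1 kcal/mol, is at least twice the gap's, 0.3 kcal/mol; how true either level is lies outside these numbers.

The gap of this pair moves by 0.1 kcal/mol, which lies within the 0.5 kcal/mol that covers eight cases of ten; the pair's order holds: the pentafluorophenyl member has the lower barrier at B3LYP-D3(BJ)/def2-SVP and at B3LYP-D3(BJ)/def2-TZVP.

How often such an estimate holds was counted on some computed cases of the class; for further cases it may hold less often.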